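`CC(C)(C)[C:6]1=[C:3](C)[CH2:4]O[CH2:8]1>>CC(C)(C)[c:6]1[c:3](C)[cH:4]o[cH:8]1.[H][H]`

`C[C:3]1=[C:6](Oc2ccccc2)[CH2:8]O[CH2:4]1>>C[c:3]1[c:6](Oc2ccccc2)[cH:8]o[cH:4]1.[H][H]`

The pair shown is made of two reactions of a single class: from left to right as drawn, a loss of dihydrogen from a five-membered ring (a 1,4-elimination across the ring) each time.

The tert-butyl member and the phenoxy member share one ring skeleton and one set of labels. On the left-hand side of each stands a single molecule: a five-membered ring of four carbons and one oxygen, with a double bond between C6 and C3 and a methyl group on C3. C4 and C8 flank the ring oxygen, and each carries two hydrogens; H4 on C4 and H8 on C8 are the two that react. On the right-hand side of each stand two molecules: a furan ring and dihydrogen. The new bond is H8-H4, and gone are H8-C8 and C4-H4. Within the ring, C6-C3 drops to a single bond, C8-C6 rises to a double bond and C3-C4 rises to a double bond. The one group that is changed is the substituent on C6: a tert-butyl group, joined through its central carbon, in the tert-butyl member, and a phenoxy group, joined through its oxygen, in the phenoxy member. On both sides of each reaction it stands on C6, an atom whose ring bonds change, next to C8 and C3. C4 lies further off.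

Lower means further towards the negative; at 1.0 kcal/mol or less apart, two reaction energies are too close to call; reactants and products keep their gas-phase structures, and the solvent model is applied to these in a single-point calculation; the four reaction energies are electronic energies, computed at B3LYP-D3(BJ)/def2-SVP; for both members the reaction energy is taken between the separate, relaxed molecules of the two sides, right-hand side less left-hand side. For the reaction energy in the gas phase the calculation returns 12.3 kcal/mol for the tert-butyl member and 15.5 kcal/mol for the phenoxy member; the tert-butyl member's reaction energy is the lower of the two, by 3.2 kcal/mol. In a conductor-like polarizable continuum model of acetonitrile the reaction energy of the tert-butyl member is 12.7 kcal/mol and that of the phenoxy member 15.8 kcal/mol: the tert-butyl member is lower in reaction energy by 3.1 kcal/mol. Run the phenoxy member's reaction forwards and the tert-butyl member's backwards, on paper: the energy of that exchange is the phenoxy member's reaction energy less the tert-butyl member's. From the gas phase to the conductor-like model of acetonitrile, +0.4 kcal/mol is the shift of the tert-butyl member's reaction energy and +0.3 kcal/mol that of the phenoxy member's; the difference reads +3.2 kcal/mol in the gas phase and +3.1 kcal/mol in the conductor-like model of acetonitrile and so changes by 0.1 kcal/mol. In this class, where 213 pairs of 178 reactions are counted, signs aside, the median is 1.1 kcal/mol for a reaction energy's shift and 0.1 kcal/mol for a difference's change, and 0.3 kcal/mol bounds the change in eight pairs out of ten; for the 88 pairs that can be ranked in the gas phase, the ranking in the conductor-like model of acetonitrile is the same in 82, reversed in none and too close to call in 6; this pair was itself counted. For one more pair from the class, no correction is applied: the difference in the gas phase is taken over in the conductor-like model of acetonitrile, and eight times out of ten that misses by 0.3 kcal/mol or less; the ranking is kept in 82 of 88 ranked pairs; one reaction energy alone shifts by 1.1 kcal/mol in the median, at least double the 0.1 kcal/mol of a difference; the counts compare one setting with the other and give no verdict on the continuum model. This pair's own difference changes by 0.1 kcal/mol between the two settings, within the rule's 0.3 kcal/mol; the tert-butyl member stays the lower member, in the gas phase and in the conductor-like model of acetonitrile.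

How often such an estimate holds was counted on some computed cases of the class; for further cases it may hold less often.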